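The reactant `C=[C:1]1[C:3](C)=C[N:5]=[C:2]1N` is a five-membered ring that holds one nitrogen, N5. C1 bears an exocyclic methylene group, C2 bears an amino group and is drawn with a double bond to N5, and C3 bears a methyl group and is doubly bonded to the remaining ring carbon, which in turn is joined to N5. The product `C=[C:1]=[C:2](N)[N:5]1C=[C:3]1C` keeps that carbon between N5 and C3, so the new ring as drawn has three members: N5, C3 and the unlabelled carbon. With labels the step is written `C=[C:1]1[C:2](N)=[N:5]C=[C:3]1C>>C=[C:1]=[C:2](N)[N:5]1C=[C:3]1C`. Four changes are involved. C3-N5 forms. C1-C3 breaks. C2-C1 rises to a double bond, which makes C1 the middle carbon of an allene. C2-N5 drops to a single bond. At the transition state the reacting atoms form a ring of four atoms.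

What would one expect from the structures alone? The forecaster reasoned that the small unsaturated nitrogen ring of the product should lie at a much greater energy than the conjugated reactant. The forecaster argued that the amino group on C2 could not make up for this cost, and that the methyl group on C3 would help only mildly. From this climb the forecaster inferred that the transition state should look like the product and so be late, and it expected a very high barrier. On the sequence, the forecaster thought that C1-C3 is an ordinary ring single bond, while the lone pair of N5, which in the reactant lies in the ring plane and outside the π system, was mistakenly thought to be partly tied up in conjugation. The forecaster therefore expected C3 to come away from C1 before the contact to N5 closed. The path would thus run in two stages through a single transition state.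

Two conventions are needed to follow the path. For the energies, the level is B3LYP-D3(BJ)/def2-SVP in the gas phase and the energies are given in electronic energy, unless something else is named; a barrier is counted from the minimum at the reactant end of the path. For the bonds, by bond order is meant the Wiberg bond order in the IAO basis, by charge the IAO charge.

The place to look at the reactant end is the pair of distances from C3, one to C1 and one across the ring to N5: at 1% of the stretch of the path in which the bonds change the electronic energy at B3LYP-D3(BJ)/def2-SVP in the gas phase is 33.8 kcal/mol above the minimum at the reactant end of the path, with C3-N5 at 2.28 Å (bond order 0.05), C1-C3 at 1.70 Å (0.95). The same two distances, and the energy that belongs to them, are then to be read at the top of the profile. Where does the top lie? In the calculation, the transition state comes at 74% of the stretch of the path in which the bonds change. At that place, at 74% of the stretch of the path in which the bonds change the electronic energy at B3LYP-D3(BJ)/def2-SVP in the gas phase is 118.3 kcal/mol above the minimum at the reactant end of the path, with C3-N5 at 1.89 Å (bond order 0.65), C1-C3 at 2.44 Å (0.20).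

On the position of this point: the blind forecast that the transition state would be late holds: judged by how far the bond changes have come, the transition state is late. As for the shape of the path, the forecast that the path would run in two stages does not hold: along the path the bonds change in one stage. The forecast that C1-C3 would change before C3-N5 along the path has the numbers leaning in its favour: they put C1-C3 ahead at the transition state, though not by enough on every measure for a firm call.

How high is the climb? The path's own level gives a barrier in electronic energy above the minimum at the reactant end of the path at B3LYP-D3(BJ)/def2-SVP in the gas phase that comes to 118.3 kcal/mol. A single-point energy on the same geometries yields a barrier in electronic energy above the minimum at the reactant end of the path at ωB97M-V/def2-TZVP//B3LYP-D3(BJ)/def2-SVP in the gas phase that comes to 119.9 kcal/mol. Concerning the height, the blind forecast of 55.0 kcal/mol for the barrier in electronic energy above the minimum at the reactant end of the path at B3LYP-D3(BJ)/def2-SVP in the gas phase lies 63.3 kcal/mol under the calculated value.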